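`CC[C:2]#[N+:6][CH2-:1].CC(=O)OC[C:9]#[C:5]C`

Two bonds have to be made, C2-C9 and C1-C5, and the drawing has none to break. Here is the step as drawn: `CC[C:2]#[N+:6][CH2-:1].CC(=O)OC[C:9]#[C:5]C>>CC[C:2]1=[N:6][CH2:1][C:5](C)=[C:9]1COC(C)=O`. I take the left side apart. In `CC[C:2]#[N+:6][CH2-:1]`, C2 carries the ethyl group and is triply bonded to N6. N6 bears the formal plus charge. C1 is a methylene end on N6 and bears the formal minus charge. So N6 stands between C2 and C1, and those two carbons are the open ends of the chain. In `CC(=O)OC[C:9]#[C:5]C`, C9 and C5 share the triple bond. C5 carries a methyl group. C9 carries a methylene group that holds the ester group. Those two carbons are the ends on this side. The labels pair them: C2 goes to C9, and C1 goes to C5. On the right stands `CC[C:2]1=[N:6][CH2:1][C:5](C)=[C:9]1COC(C)=O`, with no formal charges left. Its ring has five atoms. C2-C9 and C1-C5 are both new bonds of that ring. C9-C5 and C2-N6 each drop to a double bond in the drawing. No atom leaves, and no hydrogen moves. The ethyl group stays on C2, the methyl group stays on C5, and the ester side chain stays on C9.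

The step drawn here, read from left to right, is a 1,3-dipolar cycloaddition of a nitrile ylide to an alkyne.

One convention: unless the sentence names something else, read every energy as electronic energy at B3LYP-D3(BJ)/def2-SVP in the gas phase and every barrier as measured from the complex of the two partners. For the bonds, the charges are IAO charges and the bond orders are of Wiberg's kind, in the IAO basis.

Now I watch C2-C9 and C1-C5 along the path. At 25% of the stretch of the path in which the bonds change, the electronic energy at B3LYP-D3(BJ)/def2-SVP in the gas phase is 13.9 kcal/mol above the complex of the two partners, with C2-C9 at 2.49 Å (bond order 0.16), C1-C5 at 2.52 Å (0.18). Where does the transition state lie? 28% of the stretch of the path in which the bonds change lies before the transition state. How high does it stand? The calculation gives a 14.0 kcal/mol barrier at B3LYP-D3(BJ)/def2-SVP in the gas phase, in electronic energy, above the complex of the two partners. Next to that barrier stands a 13.9 kcal/mol barrier at ωB97M-V/def2-TZVP//B3LYP-D3(BJ)/def2-SVP in the gas phase, in electronic energy, above the complex of the two partners. How far have the two forming bonds come at that point? At the transition state the two forming bonds stand, on average, at 19% of their change in bond order; under 40% counts as early and over 60% as late, so it is early; the per cent of the stretch measures something else, the place on the way. The path runs in one stage.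

I go on to C1-C5 and C2-C9. At 50% of the stretch of the path in which the bonds change, the electronic energy at B3LYP-D3(BJ)/def2-SVP in the gas phase is 5.5 kcal/mol above the complex of the two partners, with C2-C9 at 2.26 Å (bond order 0.46), C1-C5 at 2.11 Å (0.54). The point at 50% of that stretch is not the path's end: its energy stands 91.2 kcal/mol above the minimum at the product end of the path. For the whole step, the calculation gives a -85.7 kcal/mol reaction energy at B3LYP-D3(BJ)/def2-SVP in the gas phase, in electronic energy, between the minima at the two ends of the path.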